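Take the left side of `CCO[C-:3]([CH:8]=[CH2:2])[N+:6]#[C:9]C>>CCO[C:3]1=[CH:8][CH2:2][C:9](C)=[N:6]1` and start with what hangs on the chain. C3 carries the formal negative charge, and it bears an ethoxy group through its oxygen and a vinyl group made of C8 and C2. Its third neighbour is N6, which carries the formal positive charge. A triple bond joins N6 to C9, and C9 bears a methyl group. The step drawn here, read from left to right, is a 1,5-electrocyclisation of a C-vinyl nitrile ylide. The reactant `[CH2:2]=[CH:8][C-:3]([N+:6]#[C:9]C)OCC` is an open chain with no ring anywhere. The two atoms to watch are C2, the methylene end of the vinyl group, and C9, the carbon at the other end of the triple bond. Counting along the chain from C2 gives C8, C3, N6 and C9, five atoms in a row, and a bond between the two atoms at its ends closes a ring. C9-C2 forms, and it is the one new bond as drawn; nothing breaks. The vinyl double bond changes place: C8-C2 drops to a single bond and C3-C8 rises to a double bond. The product `CCO[C:3]1=[CH:8][CH2:2][C:9](C)=[N:6]1` is a five-membered ring of C3, C8, C2, C9 and N6, and it carries no formal charges. C3 still holds the ethoxy group, C2 is now a ring methylene, and C9 holds the methyl group and a double bond to N6. No atom is gained or lost in the step. Barriers from the reactant at its lowest located minimum, in electronic energy, in the gas phase, on geometries optimised at B3LYP-D3(BJ)/def2-SVP. Between B3LYP-D3(BJ)/def2-SVP and B3LYP-D3(BJ)/def2-TZVP this step's barrier moves by -0.5 kcal/mol: from 10.4 kcal/mol to 9.9 kcal/mol. Over 66 steps of the class, computed alike, that change has a median of -0.7 kcal/mol; its middle eight tenths run from -1.2 kcal/mol to -0.5 kcal/mol: this step lies at the upper edge of that span. Add the class's median to a barrier at B3LYP-D3(BJ)/def2-SVP: in eight of ten or more of these steps the sum lay within 0.5 kcal/mol of the barrier at B3LYP-D3(BJ)/def2-TZVP; on a next step of the class allow for as much. For this step the sum is 9.7 kcal/mol and the barrier at B3LYP-D3(BJ)/def2-TZVP 9.9 kcal/mol: 0.2 kcal/mol apart, within the allowance; taken as it is, the barrier at B3LYP-D3(BJ)/def2-SVP misses that at B3LYP-D3(BJ)/def2-TZVP by 0.5 kcal/mol; this step is one of the 66 steps counted.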